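Which bonds change, and between which atoms, in the step `CC[C@:8]1(C2OCCO2)[CH2:9][C:5](=O)[O:4]1>>CC[C:8](C1OCCO1)=[O:4].O=[C:5]=[CH2:9]`?

The step drawn here, read from left to right, is a [2+2] cycloreversion of a beta-lactone to a ketene and a carbonyl compound.

The two bonds that break are C9-C8 and O4-C5, and both belong to the four-membered ring of the reactant `CC[C@:8]1(C2OCCO2)[CH2:9][C:5](=O)[O:4]1`, whose members are O4, C5, C9 and C8. C5 is the carbonyl carbon of the lactone: it carries the exocyclic oxygen and is bonded to the ring oxygen O4 and to C9. C9 is a methylene carbon between C5 and C8. C8 is drawn as a stereocentre with four different substituents: O4, C9, an ethyl group and a dioxolane ring, which is attached through the carbon between its two oxygens. As C9-C8 breaks, C9-C5 rises to a double bond, and C9, C5 and the exocyclic oxygen make up the ketene `[CH2:9]=[C:5]=O`. As O4-C5 breaks, C8-O4 rises to a double bond, which gives the ketone `CC[C:8](=[O:4])C1OCCO1`, with C8 as its carbonyl carbon bearing the ethyl group and the dioxolane ring.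

Nothing was optimised in a solvent model: the gas-phase geometries are kept, and the energy in such a model is computed on them as they are; the barriers told here are electronic energies, all at B3LYP-D3(BJ)/def2-SVP; as its zero a barrier has the reactant at its lowest located minimum.

This step has a barrier of 54.2 kcal/mol in a conductor-like polarizable continuum model of acetonitrile and one of 54.5 kcal/mol in the SMD (solvation model based on density) continuum model of acetonitrile: a change of +0.3 kcal/mol.

In the class as counted, 167 steps, the barrier shifts by a median of +0.5 kcal/mol, in eight of ten steps by +0.3 kcal/mol to +0.8 kcal/mol; this step is one of the counted; it lies at the lower edge of that span.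

When a further step of the class is taken up, the class's rule gives that step's barrier in the SMD model of acetonitrile as the one in the conductor-like model of acetonitrile plus 0.5 kcal/mol, the margin being 0.3 kcal/mol (so far does the span reach from its median); the margin speaks of the shift alone and leaves open whether either model is right; the margin of this class is larger than half of its median shift (0.3 kcal/mol against 0.5 kcal/mol): in eight of ten counted steps the barrier shifts the same way, by +0.3 kcal/mol at one end and +0.8 kcal/mol at the other.

Carried out on this step, the rule gives 54.2 kcal/mol plus 0.5 kcal/mol, that is 54.7 kcal/mol; in the SMD model of acetonitrile the calculation finds 54.5 kcal/mol, so that 0.2 kcal/mol lies between the two, inside the margin; had nothing been added, 0.3 kcal/mol would lie between the two.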